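What is the barrier of this step, and how does its value depend on the kind of energy and on the starting point of the count?

In `CC/[CH:3]=[N+:2](/C)[O-:7]`, C3 carries an ethyl group and is doubly bonded to N2, which carries a methyl group and O7. In `CO/[CH:9]=[CH:5]/C#N`, C9 carries a methoxy group, C5 carries a cyano group, and the two are doubly bonded. The whole step is `CC/[CH:3]=[N+:2](/C)[O-:7].CO/[CH:9]=[CH:5]/C#N>>CC[C@H:3]1[N:2](C)[O:7][C@H:5](C#N)[C@H:9]1OC`. As drawn, from left to right, this step is a 1,3-dipolar cycloaddition of a nitrone to an alkene. Two bonds form, C3-C9 and O7-C5, and the five-membered ring of the product closes. C3-N2 drops to a single bond, and so does C9-C5.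

From these structures the forecaster reasoned that a methoxy group on one end and a cyano group on the other would polarize the alkene strongly. That polarization should bring the barrier below that of an unactivated alkene. Trading two pi bonds for two new single bonds in a ring should release energy. The forecaster thought that the weak nitrogen-oxygen link and the lost conjugation of the nitrone would temper that gain. It reasoned that electronic energies with no entropy term would leave the reaction energy clearly negative.

How high is the saddle point? Unless something else is named, an energy here is an electronic energy at ωB97M-V/def2-TZVP on geometries from B3LYP-D3(BJ)/def2-SVP in the gas phase and a barrier is counted from the separated molecules. The path computed for this step runs through the endo saddle point, though the exo one is lower in energy. The calculation gives a 22.8 kcal/mol barrier at ωB97M-V/def2-TZVP//B3LYP-D3(BJ)/def2-SVP in the gas phase, in electronic energy, above the separated molecules. The blind forecast of 16.0 kcal/mol for the barrier in electronic energy above the separated molecules at ωB97M-V/def2-TZVP//B3LYP-D3(BJ)/def2-SVP in the gas phase came out 6.8 kcal/mol too low.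

Now the kind of energy changes, while the separated molecules stay as the zero. With zero-point energy, the count comes to a 23.7 kcal/mol barrier at ωB97M-V/def2-TZVP//B3LYP-D3(BJ)/def2-SVP in the gas phase, in electronic energy with zero-point energy, above the separated molecules. Enthalpy brings a 23.1 kcal/mol barrier at ωB97M-V/def2-TZVP//B3LYP-D3(BJ)/def2-SVP in the gas phase, in enthalpy, above the separated molecules. Free energy brings a 36.8 kcal/mol barrier at ωB97M-V/def2-TZVP//B3LYP-D3(BJ)/def2-SVP in the gas phase, in free energy (harmonic, 1 atm), above the separated molecules. The treatment of low modes after Grimme gives each vibration an entropy between that of a harmonic oscillator and that of a free rotor, the closer to the rotor the softer the vibration, while zero-point energy and enthalpy stay harmonic. With that treatment, the count stands at a 37.4 kcal/mol barrier at ωB97M-V/def2-TZVP//B3LYP-D3(BJ)/def2-SVP in the gas phase, in free energy (low modes after Grimme, 1 atm), above the separated molecules. The molar standard state gives a 34.9 kcal/mol barrier at ωB97M-V/def2-TZVP//B3LYP-D3(BJ)/def2-SVP in the gas phase, in free energy (harmonic, 1 M), above the separated molecules. Low modes after Grimme on that same standard state give a 35.5 kcal/mol barrier at ωB97M-V/def2-TZVP//B3LYP-D3(BJ)/def2-SVP in the gas phase, in free energy (low modes after Grimme, 1 M), above the separated molecules.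

The other zero is the complex of the two partners. Counted from that complex, the saddle point stands at a 32.2 kcal/mol barrier at ωB97M-V/def2-TZVP//B3LYP-D3(BJ)/def2-SVP in the gas phase, in electronic energy, above the complex of the two partners. The free-energy count from the same complex comes to a 34.1 kcal/mol barrier at ωB97M-V/def2-TZVP//B3LYP-D3(BJ)/def2-SVP in the gas phase, in free energy (low modes after Grimme, 1 atm), above the complex of the two partners. How far apart do the two zeros lie? Counted from the complex of the two partners the barrier in electronic energy at B3LYP-D3(BJ)/def2-SVP in the gas phase is 11.7 kcal/mol higher than counted from the separated molecules. The depth of the complex is no sharp number here: in a double-zeta basis close partners borrow each other's basis functions, and that lowers both the complex and the transition state by a few kcal/mol against the separated molecules.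

Where does the step lead? The path ends with a -7.4 kcal/mol reaction energy at ωB97M-V/def2-TZVP//B3LYP-D3(BJ)/def2-SVP in the gas phase, in electronic energy, between the minima at the two ends of the path. The calculation also yields a -0.1 kcal/mol reaction energy at B3LYP-D3(BJ)/def2-SVP in the gas phase, in electronic energy, between the minima at the two ends of the path. The two sides give a -22.0 kcal/mol reaction energy at ωB97M-V/def2-TZVP//B3LYP-D3(BJ)/def2-SVP in the gas phase, in electronic energy, between the separate, relaxed molecules of the two sides. The blind forecast of -26.0 kcal/mol for the reaction energy in electronic energy between the separate, relaxed molecules of the two sides at ωB97M-V/def2-TZVP//B3LYP-D3(BJ)/def2-SVP in the gas phase came out 4.0 kcal/mol too low.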